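Notes to self on the methoxy shift in `C/[CH:8]=[C:1](/N)[C:6](=[O:9])[O:4]C`. The forecaster thought at once of a shift of an alkoxy group across three carbons, and expected a four-membered arrangement with O4 bridging C6 and C8 while C1 sits between them. The forecaster reasoned that such a migration would have no orbital route that stays bonding throughout, so the barrier should be high. It reasoned that the tight four-centre geometry should add to the cost. The forecaster judged that the product would be much less stable than the conjugated starting ester, and it reasoned that this cost should push the barrier up further. The forecaster inferred that the transition state should look like the product and called it late. For the geometry it expected the new bond to C8 to be already fairly short, and it expected the bond to C6 to be clearly stretched but still there. The forming distance should, in the forecaster's view, be the shorter of the two.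

What the drawings say, before any number. The whole change is `C[O:4][C:6](=[O:9])/[C:1](N)=[CH:8]\C>>C[O:4][CH:8](C)[C:1](N)=[C:6]=[O:9]`. The methoxy oxygen O4 starts on the ester carbon C6 and ends on C8, the alkene carbon that carries the methyl group. So C8-O4 forms and O4-C6 breaks. C8-C1 drops to a single bond, and C1-C6 rises to a double bond. That leaves `C[O:4][CH:8](C)[C:1](N)=[C:6]=[O:9]`, with the amino group still on C1. The reacting atoms O4, C6, C1 and C8 make a ring of four atoms at the transition state.

Now the geometry. The calculation gives O4-C6 at 1.34 Å at the reactant end of the path, and for the new bond it gives C8-O4 at 1.42 Å at the product end of the path. Those are the two reference values. The saddle point itself shows C8-O4 at 1.85 Å and O4-C6 at 1.61 Å at the transition state. It carries a single imaginary frequency of 596i cm-1. As for what moves in that mode, C8-O4 makes up 84% of the stretching of the two forming and breaking bonds in the imaginary mode.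

How far have the bonds changed? A note on definitions: the bond orders are of Wiberg's kind, in the IAO basis and the charges are IAO charges, at B3LYP-D3(BJ)/def2-SVP. The calculation gives a C8-O4 bond order of 0.49 at the transition state and an O4-C6 bond order of 0.64. On the carbon skeleton it gives a C8-C1 bond order of 1.17 and a C1-C6 bond order of 1.34. Counted as progress, C8-O4 has made 51% of its change in bond order, and O4-C6 has made 42% of its change in bond order. On the average of these, the two forming and breaking bonds have made 47% of their change in bond order on average. The calculation also gives a synchronicity of 0.90 at the transition state, and the path has a single stage.

Charges, for the question of how polar the saddle point is. The calculation puts C8 with a charge of -0.18 e at the reactant end of the path, and then C8 with a charge of 0.12 e at the transition state. The migrating oxygen appears as O4 with a charge of -0.32 e at the reactant end of the path and as O4 with a charge of -0.33 e at the transition state.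

Energies next. The convention for these notes: barriers are counted from the minimum at the reactant end of the path; unless something else is named they are given in electronic energy, in the gas phase, at M06-2X/def2-TZVP//B3LYP-D3(BJ)/def2-SVP. For the climb the calculation gives a barrier of 71.1 kcal/mol in electronic energy above the minimum at the reactant end of the path at M06-2X/def2-TZVP//B3LYP-D3(BJ)/def2-SVP in the gas phase. For the whole step it gives a reaction energy of 33.1 kcal/mol in electronic energy between the minima at the two ends of the path at M06-2X/def2-TZVP//B3LYP-D3(BJ)/def2-SVP in the gas phase.

Now the guesses, one at a time. On the height: the blind forecast of 58.0 kcal/mol for the barrier in electronic energy above the minimum at the reactant end of the path at M06-2X/def2-TZVP//B3LYP-D3(BJ)/def2-SVP in the gas phase came out 13.1 kcal/mol too low. On where the saddle point lies along the path: the blind forecast that the transition state would be late does not hold: the transition state is central. On the forming bond: the blind forecast of 1.85 Å for C8-O4 at the transition state came out exactly right, which counts as a hit. On the breaking bond: the forecast of 1.95 Å for O4-C6 came out 0.34 Å too long. The guess that the forming distance would be the shorter of the two does not hold: it is the longer.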